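`Clc1ccc(/[CH:4]=[CH:7]/[CH2:5][SiH3:1])cc1`

At the reactant end of the path the molecule is a para-chlorophenyl ring carrying a three-carbon chain. C4 is the chain carbon bonded to the ring, C7 is its double-bonded neighbour, and C5 is the methylene end of the chain, which holds the silyl group through Si1. Drawn out, the change is `Clc1ccc(/[CH:4]=[CH:7]/[CH2:5][SiH3:1])cc1>>Clc1ccc([C@@H:4]([SiH3:1])[CH:7]=[CH2:5])cc1`.

The step drawn here, read from left to right, is a 1,3-silyl shift of an allylsilane.

Compare the two sides atom by atom. On the right, Si1 is bonded to C4, and C4 carries four different groups: the ring, Si1, a hydrogen and a vinyl group made of C7 and C5. The silyl group has moved from one end of the three carbons to the other. Si1-C4 forms and Si1-C5 breaks. C5-C7 rises to a double bond, and C7-C4 drops to a single bond. So one bond to silicon has to go, another has to come, and the double bond changes place. Anyone planning to use a shift like this wants to know where the top of the climb lies, how high it is, and how the two bonds to silicon share the work.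

For the energies, what follows is electronic energy at B3LYP-D3(BJ)/def2-SVP in the gas phase wherever nothing else is named, with each barrier counted from the minimum at the reactant end of the path. For the bonds, by bond order is meant the Wiberg bond order in the IAO basis.

Keep an eye on Si1 and its two carbons, C5 and C4. Where along the path does the transition state lie? The transition state comes at 53% of the stretch of the path in which the bonds change. For the two bonds to Si1, the calculation finds that at 53% of the stretch of the path in which the bonds change the electronic energy at B3LYP-D3(BJ)/def2-SVP in the gas phase is 48.1 kcal/mol above the minimum at the reactant end of the path, with Si1-C4 at 2.34 Å (bond order 0.24), Si1-C5 at 2.42 Å (0.21).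

How far along are Si1-C4 and Si1-C5 at that saddle point, taken as a pair? The two forming and breaking bonds have made 52% of their change in bond order at the transition state, on average: by that measure (under 40% early, over 60% late) it is central; where it lies on the way, in per cent of the stretch, is another measure.

How high is the barrier to carrying Si1 from C5 over to C4? The calculation gives a 48.1 kcal/mol barrier in electronic energy above the minimum at the reactant end of the path at B3LYP-D3(BJ)/def2-SVP in the gas phase. Beside it stands a 47.3 kcal/mol barrier in electronic energy above the minimum at the reactant end of the path at ωB97M-V/def2-TZVP//B3LYP-D3(BJ)/def2-SVP in the gas phase.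

Do Si1-C5 and Si1-C4 change together, or one after the other? Along the path Si1-C4 lags behind Si1-C5. Si1-C5 is half changed at 35% of the stretch of the path in which the bonds change, and Si1-C4 is half changed at 66% of that stretch. Along the path the bonds change in one stage.

Then, for Si1-C4 and Si1-C5, at 98% of the stretch of the path in which the bonds change the electronic energy at B3LYP-D3(BJ)/def2-SVP in the gas phase is 22.4 kcal/mol above the minimum at the reactant end of the path, with Si1-C4 at 1.97 Å (bond order 0.78), Si1-C5 at 2.82 Å (0.04).

The point at 98% of that stretch is not the path's end: its energy stands 15.8 kcal/mol above the minimum at the product end of the path. The step has a reaction energy in electronic energy between the minima at the two ends of the path at B3LYP-D3(BJ)/def2-SVP in the gas phase that comes to 6.6 kcal/mol.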